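Two formyl groups share one oxygen in this molecule, and each of the two reacting carbons bears a doubly bonded oxygen and a hydrogen: `O=[CH:4][O:9][CH:8]=O>>O=[C:8]=[O:9].O=[CH2:4]`. The bonds that change in this step: a carbon-hydrogen bond forms, a carbon-hydrogen bond breaks, a carbon-oxygen bond breaks and a carbon-oxygen single bond becomes a double bond; the members of its class, steps that start from one molecule, drawn from two public data sets and recomputed here, share this pattern. Membership goes by the changing bonds and by which of them share an atom, not by what else the molecule bears; the largest member has 9 non-hydrogen atoms.

What is the starting molecule? It is formic anhydride, `O=[CH:4][O:9][CH:8]=O`: C4 and C8 are the two formyl carbons, and O9 bridges them. Beyond the doubly bonded oxygens and the hydrogens, these carbons bear no further group. Look closely at the hydrogens, because you need to keep them apart. H8 is the one on C8, while C4 has a hydrogen of its own that carries no label and takes no part in the change.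

Which atoms do the work, then? You have four: C4, C8, O9 and H8. H8 crosses from one carbon to the other, so C8-H8 breaks and C4-H8 is the new bond. At O9, C4-O9 breaks and C8-O9 rises to a double bond. At the saddle point, these four reacting atoms form a ring of four atoms.

And what comes out? One molecule gives two. C8 now bears two doubly bonded oxygens in carbon dioxide, `O=C=O`, and C4 bears two hydrogens in formaldehyde, `C=O`.

Both barriers are electronic energies in the gas phase, counted from the minimum at the reactant end of the path, on geometries from B3LYP-D3(BJ)/def2-SVP. -2.9 kcal/mol: by so much this step's barrier moves from M06-2X/def2-TZVP, 59.7 kcal/mol, to ωB97M-V/def2-TZVP, 56.8 kcal/mol. Of its class 64 steps are computed alike: for them that move has a median of -2.3 kcal/mol, and eight of ten lie between -2.9 kcal/mol and -1.5 kcal/mol: this step lies at the lower edge of that span. With the median of the class added, the barrier at M06-2X/def2-TZVP met the one at ωB97M-V/def2-TZVP within 0.8 kcal/mol in eight of ten or more of the counted steps; the same sum and allowance serve for a next step computed alike. This step itself: 59.7 kcal/mol at M06-2X/def2-TZVP against 56.8 kcal/mol at ωB97M-V/def2-TZVP, 2.9 kcal/mol apart; with the median added 57.4 kcal/mol, 0.6 kcal/mol apart: within the allowance. This step belongs to the 64 steps counted.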